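`C/[C:8](=[N:2]\C1CC1)[N-:4][N+:9]#[C:1]C1CCC1`

Both reactions start from the same kind of open chain. C8 carries a methyl group and is doubly bonded to N2, N2 carries a cyclopropyl group, N4 bears the formal negative charge, N9 bears the formal positive charge, and N9 is triply bonded to C1. For the cyclobutyl member the whole change is drawn as `C/[C:8](=[N:2]\C1CC1)[N-:4][N+:9]#[C:1]C1CCC1>>C[c:8]1[n:2](C2CC2)[c:1](C2CCC2)[n:9][n:4]1`. The product holds a five-membered ring of two carbons and three nitrogens. The one new bond is C1-N2, which closes that ring. N4-C8 gains double-bond character, C1-N9 drops from a triple to a double bond, and C8-N2 drops to a single bond.

What differs is the ring on C1: a cyclobutyl group in one reaction, a cyclopropyl group in the other. C1 gains a bond in this step, and the varied group stands directly on it. The cyclopropyl group on N2 is common to both reactions and sits at the other end of the new bond. What does the swap on C1 do to the barrier? What does it do to the transition state, at C1-N2 and at the two atoms that bond joins? And where does each step end?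

The barrier comes first. What follows is electronic energy at ωB97M-V/def2-TZVP on geometries from B3LYP-D3(BJ)/def2-SVP in the gas phase, with each barrier counted from the reactant at its lowest located minimum, wherever nothing else is named. In the calculation, from the cyclopropyl member to the cyclobutyl member the barrier in electronic energy above the reactant at its lowest located minimum at ωB97M-V/def2-TZVP//B3LYP-D3(BJ)/def2-SVP in the gas phase goes up by 1.3 kcal/mol, from 2.8 kcal/mol to 4.1 kcal/mol.

Where on the path does each transition state lie? By bond order is meant the Wiberg bond order in the IAO basis, by charge the IAO charge, at B3LYP-D3(BJ)/def2-SVP. For the position of the saddle point, the calculation finds that the transition state is early in both members.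

The varied ring stands on C1. The bond to ask about next is C1-N2, along with the charges at its two ends. How far has C1-N2 come at the transition state in each member, and what do C1 and N2 carry there? Set side by side, the two members are about the same in the share of its change in bond order that C1-N2 has made, the charge on C1 and the charge on N2, all at the transition state.

Where does each step end? The cyclobutyl member arrives at `Cc1nnc(C2CCC2)n1C1CC1` and the cyclopropyl member at `Cc1nnc(C2CC2)n1C1CC1`, each with the ring closed. For these two end points, the reaction energy in electronic energy between the reactant and the product, each at its lowest located minimum at ωB97M-V/def2-TZVP//B3LYP-D3(BJ)/def2-SVP in the gas phase for the cyclopropyl member, -63.2 kcal/mol, is lower than that for the cyclobutyl member, -62.0 kcal/mol.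

One more pair of numbers remains to be read beside the barriers above. With the energies taken from the method that supplied the geometries, the barrier in electronic energy above the reactant at its lowest located minimum at B3LYP-D3(BJ)/def2-SVP in the gas phase for the cyclopropyl member, 4.5 kcal/mol, and that for the cyclobutyl member, 5.4 kcal/mol, are about the same.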